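Question: for the shift of the cyano group from nitrogen to oxygen in `C[N@@H+:6]([O-:3])[C:5]#N`, how does the barrier differ from one level of theory to another?

Two bonds are at stake: O3-C5 forms and N6-C5 breaks. In the labelled reactant `C[N@@H+:6]([O-:3])[C:5]#N`, N6 carries a formal positive charge and holds four partners: a methyl group, a hydrogen, the negatively charged O3 and the cyano carbon C5. In the product `C[NH:6][O:3][C:5]#N`, C5 is bonded to O3, both formal charges are gone, and N6 keeps its methyl group, its hydrogen and its bond to O3. The cyano carbon thus passes between two atoms that are themselves joined, and at the saddle point the reacting atoms O3, C5 and N6 form a ring of three atoms. The saddle point and the minima on both sides were optimised at B3LYP-D3(BJ)/def2-SVP in the gas phase; every other level enters as a single point on those geometries.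

How high is the passage through this ring, and what does each of the other levels do to that height? A convention comes before any answer: energies are given in electronic energy at B3LYP-D3(BJ)/def2-SVP in the gas phase, unless something else is named, and a barrier is counted from the minimum at the reactant end of the path.

The shifts are taken before the barriers, one level after another. For the step to the triple-zeta basis with a new functional, in electronic energy in the gas phase, the change from B3LYP-D3(BJ)/def2-SVP to M06-2X/def2-TZVP//B3LYP-D3(BJ)/def2-SVP raises the barrier, counted from the minimum at the reactant end of the path, by 3.0 kcal/mol. For the remaining level, in electronic energy in the gas phase, the change from B3LYP-D3(BJ)/def2-SVP to ωB97M-V/def2-TZVP//B3LYP-D3(BJ)/def2-SVP raises the barrier, counted from the minimum at the reactant end of the path, by 2.6 kcal/mol.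

Now the barriers themselves, in the same order of levels. According to the calculation, the barrier in electronic energy above the minimum at the reactant end of the path in the gas phase, always with the saddle point and the minima on both sides as optimised at B3LYP-D3(BJ)/def2-SVP, comes to 15.9 kcal/mol at B3LYP-D3(BJ)/def2-SVP, 18.9 kcal/mol at M06-2X/def2-TZVP and 18.5 kcal/mol at ωB97M-V/def2-TZVP.

What does the rearrangement yield in energy between its two end points? At the geometry's own level the calculation finds a -33.2 kcal/mol reaction energy in electronic energy between the minima at the two ends of the path at B3LYP-D3(BJ)/def2-SVP in the gas phase. The next level has a -28.5 kcal/mol reaction energy in electronic energy between the minima at the two ends of the path at M06-2X/def2-TZVP//B3LYP-D3(BJ)/def2-SVP in the gas phase. The remaining one comes out with a -28.6 kcal/mol reaction energy in electronic energy between the minima at the two ends of the path at ωB97M-V/def2-TZVP//B3LYP-D3(BJ)/def2-SVP in the gas phase.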